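Notes to self on one dipole, one alkyne and two ways of joining them. Start with what sits where. In `C[C:8]#[N+:4][CH2-:9]` the reacting chain runs C8, N4, C9. C8 carries a methyl group, N4 stands in the middle with the formal positive charge, and C9 is a methylene end with the formal negative charge. In `C[C:7]#[C:6]c1ccccc1` the triple bond joins C6 and C7. C6 carries the phenyl ring and C7 carries a methyl group. Neither alkyne carbon has a hydrogen, and of the two chain ends only C8 has a substituent.

Now the fork. Path 1 is drawn as `C[C:8]#[N+:4][CH2-:9].C[C:7]#[C:6]c1ccccc1>>C[C:8]1=[N:4][CH2:9][C:6](c2ccccc2)=[C:7]1C`. Here C8-C7 forms and C9-C6 forms, which puts the phenyl carbon next to the methylene carbon in the ring and the two methyl-bearing carbons side by side. Path 2 is drawn as `C[C:8]#[N+:4][CH2-:9].C[C:7]#[C:6]c1ccccc1>>C[C:8]1=[N:4][CH2:9][C:7](C)=[C:6]1c1ccccc1`. Here C8-C6 forms and C9-C7 forms, which puts the phenyl carbon next to C8 and the methyl-bearing C7 next to the methylene carbon. The two products, `CC1=NCC(c2ccccc2)=C1C` and `CC1=NCC(C)=C1c1ccccc1`, are both five-membered rings, and they differ only in where the phenyl ring and one methyl group stand.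

The forecaster reasoned, probably mistakenly, that C9 would carry the largest coefficient in the occupied frontier orbital of the dipole; in a simple nitrile ylide that coefficient usually sits on the nitrile carbon, here C8. It reasoned that C7 would carry the larger coefficient in the empty frontier orbital of the alkyne. From there the forecaster argued that path 2 would pair these two sites, C9 and C7, and that the phenyl ring would stabilise density pushed onto C6. The forecaster argued that path 1 would leave the developing charge on C7 next to a methyl group and give it no conjugative relief. The forecaster expected that path 2 would have the lower barrier.

The setting, unless another is named: electronic energy, ωB97M-V/def2-TZVP//B3LYP-D3(BJ)/def2-SVP, the gas phase, with a barrier measured from the separated molecules. On the two barriers, the blind forecast that path 2 would have the lower barrier does not hold: the barrier in electronic energy above the separated molecules at ωB97M-V/def2-TZVP//B3LYP-D3(BJ)/def2-SVP in the gas phase on path 1, 9.8 kcal/mol, and that on path 2, 9.5 kcal/mol, are about the same.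

What do the two transition states look like? By bond order is meant the Wiberg bond order in the IAO basis, at B3LYP-D3(BJ)/def2-SVP. Take path 1: C9-C6 at the transition state of path 1, 2.58 Å, is longer than C8-C7, 2.35 Å. As for progress on that path, at the transition state of path 1, C8-C7 and C9-C6 are about equally far along. Path 2 has its own pair of forming bonds: C8-C6 at the transition state of path 2, 2.47 Å, and C9-C7, 2.47 Å, are about the same. Looking at where the saddle points sit, the transition state is early in both paths. Set side by side, the two paths are about the same in the mean share of their change in bond order that the two forming bonds have made and the synchronicity, all at the transition state.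

Back to the energies. Writing the gap out, the barrier in electronic energy above the separated molecules at ωB97M-V/def2-TZVP//B3LYP-D3(BJ)/def2-SVP in the gas phase of path 2 and that of path 1 lie 0.3 kcal/mol apart, which counts as about the same. Path 2 and path 1 lie too close to name a winner.

Now the products of the two paths: the reaction energy in electronic energy between the separate, relaxed molecules of the two sides at ωB97M-V/def2-TZVP//B3LYP-D3(BJ)/def2-SVP in the gas phase on path 1, -95.0 kcal/mol, and that on path 2, -94.8 kcal/mol, are about the same. Finally, a second pair of barriers for the notes: the barrier in electronic energy above the separated molecules at B3LYP-D3(BJ)/def2-SVP in the gas phase on path 1, 6.8 kcal/mol, and that on path 2, 6.7 kcal/mol, are about the same.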